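In the drawing `CN(C)C(=O)c1cccc[c:1]1[O:2][C:8](C)=[S:4]>>CN(C)C(=O)c1cccc[c:1]1[S:4][C:8](C)=[O:2]`, the reacting ring carbon C1 carries O2, and the ring carbon next to C1 carries a dimethylamide group, joined to the ring through its carbonyl carbon, with two methyl groups on its nitrogen. O2 links C1 to C8, and C8 bears a methyl group and a double bond to S4. As drawn, from left to right, this step is a 1,3 shift of an aryl group from oxygen to sulfur in O-aryl thiono compounds. The reactant `C[C:8](=[S:4])[O:2][c:1]1ccccc1C(=O)N(C)C` has one six-membered ring, a benzene ring, and its two substituents stand on neighbouring carbons. C1 bears no hydrogen: its three bonds go to O2 and to two ring carbons, one of which is the carbon that holds the amide group. O2 is bonded to two carbons, C1 and C8, whereas S4 is terminal and bonded to C8 alone. The reacting atoms form an open chain in the reactant, running C1, O2, C8, S4, with C1 and S4 unbonded at its two ends. At the ring carbon, C1-O2 breaks and C1-S4 forms. Along the rest of the chain, O2-C8 rises to a double bond and C8-S4 drops to a single bond. In the product `C[C:8](=[O:2])[S:4][c:1]1ccccc1C(=O)N(C)C`, the new bond at the ring leads to sulfur: S4 now bridges C1 and C8, and O2 is terminal, bonded to C8 alone. Both barriers are electronic energies in the gas phase, counted from the reactant at its lowest located minimum, on geometries from B3LYP-D3(BJ)/def2-SVP. +1.9 kcal/mol: by so much this step's barrier moves from B3LYP-D3(BJ)/def2-SVP, 43.2 kcal/mol, to ωB97M-V/def2-TZVP, 45.1 kcal/mol. The moves of 253 steps computed alike in its class have the median +1.6 kcal/mol; eight of ten moves range from +1.0 kcal/mol to +2.2 kcal/mol: this step lies inside that span. With the median of the class added, the barrier at B3LYP-D3(BJ)/def2-SVP met the one at ωB97M-V/def2-TZVP within 0.6 kcal/mol in eight of ten or more of the counted steps; the same sum and allowance serve for a next step computed alike. Taken as it is, this step's barrier at B3LYP-D3(BJ)/def2-SVP misses the one at ωB97M-V/def2-TZVP by 1.9 kcal/mol; once the median is added the distance is 0.3 kcal/mol (the sum: 44.8 kcal/mol): within the allowance. The 253 steps counted include this step.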